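At the saddle point of this step, how far has each new bond come, and what does the climb cost?

The step as drawn is `N#CC[C:1]#[N+:6][S-:4].FC(F)(F)Oc1cccc([CH:8]=[O:9])c1>>N#CC[C:1]1=[N:6][S:4][O:9][C@@H:8]1c1cccc(OC(F)(F)F)c1`. As drawn, from left to right, this step is a 1,3-dipolar cycloaddition of a nitrile sulfide to a carbonyl group. This way round is computed here as a rival to the other one; whether partners of these two kinds take it in an experiment is not said here.

Partner A is `N#CC[C:1]#[N+:6][S-:4]`, which bears C1, S4 and N6, and partner B is `[O:9]=[CH:8]c1cccc(OC(F)(F)F)c1`, which bears C8 and O9. Two bonds form, C1-C8 and S4-O9. C1 carries a cyanomethyl group, and it is bonded to N6, which is bonded to S4. C8 is the aldehyde carbon, and it bears an aromatic ring with a trifluoromethoxy group in the meta position. C1-N6 is drawn triple on the left and double on the right, and C8-O9 drops to a single bond. The product holds a five-membered ring. Its atoms, in order, are C1, N6, S4, O9 and C8.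

What does the saddle point look like once these atoms meet? The optimised structure has C1-C8 at 1.97 Å and S4-O9 at 2.39 Å at the transition state, with a single imaginary frequency of 454i cm-1. The finished ring has C1-C8 measuring 1.54 Å at the product end of the path and S4-O9 measuring 1.72 Å.

For the next question, by bond order is meant the Wiberg bond order in the IAO basis, by charge the IAO charge, at B3LYP-D3(BJ)/def2-SVP. How far has each new bond come? Taking the new bonds in turn, C1-C8 has made 47% of its change in bond order at the transition state, and S4-O9 has made 36% of its change in bond order. On average the two forming bonds stand at 42% of their change in bond order, and the saddle point is central. The two drawn multiple bonds stand at this point with a bond order of 2.02 for C1-N6 at the transition state and a bond order of 1.48 for C8-O9.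

Is there a stop on the way from one end to the other? Along the path the bonds change in one stage.

Which partner hands electrons to which? Frontier orbitals come in here, and the gap from the HOMO of partner A to the LUMO of partner B at B3LYP-D3(BJ)/def2-SVP, 4.1 eV, is smaller than the gap from the HOMO of partner B to the LUMO of partner A at B3LYP-D3(BJ)/def2-SVP, 6.2 eV. Charges at the saddle point speak too: partner A has given up 0.22 e of charge at the transition state, and partner B has taken up 0.22 e of charge at the transition state. Sulfur is one place to look: it starts with a charge of -0.08 e on S4 at the reactant end of the path and arrives at a charge of 0.29 e on S4 at the transition state.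

How high is the climb to this point? What follows is electronic energy at ωB97M-V/def2-TZVP on geometries from B3LYP-D3(BJ)/def2-SVP in the gas phase wherever nothing else is named, with each barrier counted from the complex of the two partners. The calculation gives a barrier of 19.8 kcal/mol in electronic energy above the complex of the two partners at ωB97M-V/def2-TZVP//B3LYP-D3(BJ)/def2-SVP in the gas phase.

Where does the step end? It ends with a reaction energy in electronic energy between the minima at the two ends of the path at ωB97M-V/def2-TZVP//B3LYP-D3(BJ)/def2-SVP in the gas phase that comes to -22.6 kcal/mol.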